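The bonds to be made and broken can be read from the labelled reaction `CO[C:9]1=[C:8](C(F)(F)F)[C@H:3]2CC[C@@H:5]1[C:2]2=[O:1]>>CO[C:9]1=[CH:5]CC[CH:3]=[C:8]1C(F)(F)F.[C-:2]#[O+:1]`. The reactant is a ketone built on a six-membered carbon ring that holds one double bond. In that ring, C9 and C8 are the doubly bonded carbons; C9 bears a methoxy group and C8 a trifluoromethyl group. C3 stands next to C8 and C5 next to C9, each with one hydrogen, and two methylene carbons complete the ring between C3 and C5. The carbonyl carbon C2, doubly bonded to O1, is joined to both C3 and C5, giving those two atoms a second link. Two bonds break, C3-C2 and C5-C2, and no bond forms between atoms that were apart. C2 leaves with O1 as carbon monoxide, drawn with a triple bond between them, a formal negative charge on C2 and a formal positive charge on O1. In the ring that remains, C3-C8 rises to a double bond, C9-C5 rises to a double bond, and C8-C9 drops to a single bond.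

The numbers of 53 reactions of our own computing, each, as drawn, a cheletropic loss of carbon monoxide from a cyclic ketone to a diene, stand together on a card (a summary in numbers, counted over reactions of one class) of this reaction's class; without exception they start from a norborn-2-en-7-one with hydrogen or a methoxy, methoxycarbonyl, methyl, phenyl or trifluoromethyl group on a double-bond carbon of the ring; they have 14 to 20 non-hydrogen atoms in all. The card's reactions differ from one another in the group on the other double-bond carbon. A barrier counts from the minimum at the reactant end of the path; all energies are electronic, at ωB97M-V/def2-TZVP//B3LYP-D3(BJ)/def2-SVP in the gas phase. The card's barriers: median 37.9 kcal/mol; eight in ten from 36.0 kcal/mol to 39.9 kcal/mol. The card's test on itself: each member is left out in turn and given the median of the others; the mean absolute error is 1.2 kcal/mol, and 81% of the estimates lie within two kcal/mol. The other members' median gives this reaction 37.9 kcal/mol. Computed for this reaction itself, the barrier is 37.1 kcal/mol. Held against the range that eight in ten of the card's barriers fill, this barrier lies inside it. The estimate missed by 0.8 kcal/mol, too high; that is smaller than the card's mean error of 1.2 kcal/mol. The card tells the two breaking bonds by their length: in each of its reactions the shorter one and the longer one; at the saddle point, in eight of ten of the card's reactions the shorter breaking bond (C3-C2 here) measures between 2.03 Å and 2.10 Å; the card's estimate is 2.07 Å, the calculated length 2.03 Å; in eight of ten of the card's reactions the longer breaking bond (C5-C2 here) measures between 2.11 Å and 2.23 Å; the card's estimate is 2.14 Å, the calculated length 2.15 Å.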